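The bonds that have to be made in `COC(=O)[C:6]#[N+:9][N-:4]C.C[C:8]#[C:7]c1cccnc1>>COC(=O)[c:6]1[n:9][n:4](C)[c:8](C)[c:7]1-c1cccnc1` are C6-C7 and N4-C8, and none has to be broken outright. As drawn, from left to right, this step is a 1,3-dipolar cycloaddition of a nitrile imine to an alkyne. The nitrile imine `C[N-:4][N+:9]#[C:6]C(=O)OC` is a chain of C6, N9 and N4: C6 carries a methyl ester group and is joined by a triple bond to N9, which bears a formal positive charge, while N4, joined to N9 by a single bond, bears a formal negative charge and a methyl group. The alkyne `C[C:8]#[C:7]c1cccnc1` has C7 and C8 as the two carbons of its triple bond. A methyl group stands on C8. C7 carries a pyridine ring, attached through the ring carbon next but one to the ring nitrogen. The new bonds join the ester-bearing C6 to the pyridine-bearing C7, and the methyl-bearing N4 to the methyl-bearing C8. C6-N9 and C7-C8, each triple in its reactant, are double bonds in a Kekulé drawing of the neutral pyrazole `COC(=O)[c:6]1[n:9][n:4](C)[c:8](C)[c:7]1-c1cccnc1`, whose five ring atoms are, in order, C6, N9, N4, C8 and C7. As its zero a barrier has the separated molecules; the structures are the gas-phase ones throughout, and a solvent model is laid on them in single-point calculations; the level is B3LYP-D3(BJ)/def2-SVP throughout, and the kind of energy is electronic. This step's barrier stands at 4.4 kcal/mol in the gas phase and at 5.6 kcal/mol in a conductor-like polarizable continuum model of toluene; that makes a shift of +1.2 kcal/mol. In the class as counted, 341 steps, the shifts centre on a median of +1.2 kcal/mol, with eight of ten inside +0.8 kcal/mol to +1.7 kcal/mol; this step, itself counted, lies within that span. Where a further step of this class comes in, to get the barrier in the conductor-like model of toluene, add 1.2 kcal/mol to the one in the gas phase; the margin that goes with the estimate is 0.5 kcal/mol, the span's greatest distance from the median; the margin takes up the spread of the shift: how near a continuum model comes to a real solvent is another matter. For the step at hand, 4.4 kcal/mol plus 1.2 kcal/mol gives 5.6 kcal/mol, the very value computed in the conductor-like model of toluene, to the tenth; without the 1.2 kcal/mol of the rule the gap is 1.2 kcal/mol.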